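What can be read off before any energy is named? In `[CH:4]#[N+:6][O-:1]` the carbon C4 carries one hydrogen, and N6 stands between C4 and O1, with a formal positive charge on N6 and a formal negative charge on O1. In `C[C:7](=[O:8])C(F)(F)F` the carbonyl carbon C7 bears a methyl group and a trifluoromethyl group, and O8 is bonded to C7 alone. The step as drawn is `[CH:4]#[N+:6][O-:1].C[C:7](C(F)(F)F)=[O:8]>>C[C@@:7]1(C(F)(F)F)[O:1][N:6]=[CH:4][O:8]1`.

As drawn, from left to right, this step is a 1,3-dipolar cycloaddition of a nitrile oxide to a carbonyl group.

Two bonds form, C4-O8 and O1-C7. O8-C7 drops to a single bond, and C4-N6 drops from a triple to a double bond. The product holds a five-membered ring of O1, N6, C4, O8 and C7.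

How high is the climb to the saddle point? That question is empty until three things are fixed: which energy, counted from where, and at which level. Unless something else is named, an energy here is an electronic energy at ωB97M-V/def2-TZVP on geometries from B3LYP-D3(BJ)/def2-SVP in the gas phase, and a barrier is counted from the separated molecules. On that footing the calculation gives a barrier of 12.4 kcal/mol in electronic energy above the separated molecules at ωB97M-V/def2-TZVP//B3LYP-D3(BJ)/def2-SVP in the gas phase.

What changes with the kind of energy? Zero-point energy is the vibrational energy that a molecule retains even at absolute zero. With that term included, the step has a barrier of 14.0 kcal/mol in electronic energy with zero-point energy above the separated molecules at ωB97M-V/def2-TZVP//B3LYP-D3(BJ)/def2-SVP in the gas phase. Going from electronic energy to electronic energy with zero-point energy at B3LYP-D3(BJ)/def2-SVP in the gas phase raises the barrier, counted from the separated molecules, by 1.6 kcal/mol. For the enthalpy, the computed value is a barrier of 12.8 kcal/mol in enthalpy above the separated molecules at ωB97M-V/def2-TZVP//B3LYP-D3(BJ)/def2-SVP in the gas phase.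

The free energy is the next thing to check, and here the step shows a barrier of 25.8 kcal/mol in free energy (harmonic, 1 atm) above the separated molecules at ωB97M-V/def2-TZVP//B3LYP-D3(BJ)/def2-SVP in the gas phase. Going from electronic energy to free energy (harmonic, 1 atm) at B3LYP-D3(BJ)/def2-SVP in the gas phase raises the barrier, counted from the separated molecules, by 13.4 kcal/mol. Does the treatment of the low modes matter? The answer lies in a barrier of 25.8 kcal/mol in free energy (low modes after Grimme, 1 atm) above the separated molecules at ωB97M-V/def2-TZVP//B3LYP-D3(BJ)/def2-SVP in the gas phase. And the standard state? The other choice brings a barrier of 23.9 kcal/mol in free energy (harmonic, 1 M) above the separated molecules at ωB97M-V/def2-TZVP//B3LYP-D3(BJ)/def2-SVP in the gas phase. Going from electronic energy to free energy (harmonic, 1 M) at B3LYP-D3(BJ)/def2-SVP in the gas phase raises the barrier, counted from the separated molecules, by 11.5 kcal/mol. One combination remains open, and for it the step has a barrier of 23.9 kcal/mol in free energy (low modes after Grimme, 1 M) above the separated molecules at ωB97M-V/def2-TZVP//B3LYP-D3(BJ)/def2-SVP in the gas phase.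

All of this rests on one set of geometries, so what do other levels make of them? With the saddle point and the minima on both sides kept as optimised at B3LYP-D3(BJ)/def2-SVP, the barrier in electronic energy above the separated molecules in the gas phase comes to 10.3 kcal/mol at B3LYP-D3(BJ)/def2-SVP, 13.3 kcal/mol at B3LYP-D3(BJ)/def2-TZVP, 10.4 kcal/mol at PBE0-D3(BJ)/def2-SVP, 16.6 kcal/mol at ωB97X-D/def2-TZVP and 12.4 kcal/mol at ωB97M-V/def2-TZVP. Each can be held against the level of the geometries. First, going from B3LYP-D3(BJ)/def2-SVP to B3LYP-D3(BJ)/def2-TZVP//B3LYP-D3(BJ)/def2-SVP, in electronic energy in the gas phase, raises the barrier, counted from the separated molecules, by 3.0 kcal/mol. Next, going from B3LYP-D3(BJ)/def2-SVP to PBE0-D3(BJ)/def2-SVP//B3LYP-D3(BJ)/def2-SVP, in electronic energy in the gas phase, moves the barrier, counted from the separated molecules, by 0.1 kcal/mol, which counts as about the same. Then, going from B3LYP-D3(BJ)/def2-SVP to ωB97X-D/def2-TZVP//B3LYP-D3(BJ)/def2-SVP, in electronic energy in the gas phase, raises the barrier, counted from the separated molecules, by 6.3 kcal/mol.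

Where does the step lead? The step shows a reaction energy of -27.8 kcal/mol in electronic energy between the minima at the two ends of the path at B3LYP-D3(BJ)/def2-SVP in the gas phase. It carries a reaction energy of -35.7 kcal/mol in electronic energy between the minima at the two ends of the path at ωB97M-V/def2-TZVP//B3LYP-D3(BJ)/def2-SVP in the gas phase.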